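In `COc1cc[c:2]([N:4]=[N+:6]=[N-:1])[n:3]c1`, the ring carbon C2 carries an azide group, and one of its ring neighbours is the pyridine nitrogen N3. N3 bears neither a hydrogen nor a group and is bonded to two ring atoms. The azide chain runs from C2 through N4 to the central N6 and ends at the terminal N1. As drawn, N6 has a formal positive charge and N1 a formal negative charge. A methoxy group sits on the ring carbon opposite C2. This carbon is separated from N3 by one ring carbon and from C2 by two, and each of these three carbons bears a hydrogen. The methoxy group therefore sits on no reacting atom and on no direct neighbour of one.

The reaction is an isomerisation within the one molecule: the end of the azide chain bonds to the ring nitrogen. N3-N1 forms, and a new ring closes through C2, N4, N6, N1 and N3. C2-N4, a single bond in the reactant, gains double-bond character. N6-N1 stays in the chain as a bond of the new ring. The formal charges of the azide group are absent from the product as drawn.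

The product, `COc1cc[c:2]2[n:4][n:6][n:1][n:3]2c1`, is a five-membered tetrazole ring of four nitrogens and one carbon, fused to the original six-membered ring, with C2 and N3 as the two shared atoms. N3 now has three ring bonds and stands at the fusion. The methoxy group remains on the same carbon of the six-membered ring, and the three ring hydrogens remain in their places.

This reaction's class has a card, which rests on 53 reactions of our own computing; each is, as drawn, an azide-tetrazole ring closure, and has a path that joins its two ends; all of them start from a 2-azidopyridine with a group at position 5. Energies are electronic energies at ωB97M-V/def2-TZVP//B3LYP-D3(BJ)/def2-SVP in the gas phase; a barrier counts from the minimum at the reactant end of the path. Eight of ten barriers of the card lie between 19.9 kcal/mol and 20.5 kcal/mol; the median is 20.2 kcal/mol. With each member left out in turn, the median of the others misses its barrier by 0.2 kcal/mol on the mean and comes within two kcal/mol for 100% of them. For this reaction the estimate, the median of the other members, is 20.2 kcal/mol. Computed for this reaction itself, the barrier is 20.1 kcal/mol. This barrier lies inside the span in which eight of ten of the card's barriers lie. The estimate is 0.1 kcal/mol too high; this miss is about as large as the card's mean error, 0.2 kcal/mol. At the saddle point, for N3-N1 the card's middle eight tenths run from 1.97 Å to 1.98 Å, the card's estimate is 1.98 Å, the calculated length 1.98 Å. As judged by how far its bonds have changed, the saddle point is early.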